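`C[N:7](C)[C:5](C)(N)[CH2:4][NH2:1]`

On C5 sit a methyl group, an amino group and the dimethylamino group, bound through N7. Next door, C4 is a methylene carbon that carries a primary amino group through N1. The reaction as drawn is `C[N:7](C)[C:5](C)(N)[CH2:4][NH2:1]>>C[N:7](C)[CH2:4][C:5](C)(N)[NH2:1]`. The two nitrogens trade carbons: C5-N1 and C4-N7 form, while C5-N7 and C4-N1 break, and nothing is lost or gained. At the transition state the reacting atoms form a ring of four atoms.

From these structures the forecaster reasoned that one transition state would carry both exchanges. The forecaster argued that two strong carbon-nitrogen bonds would have to stretch before the new ones gained much strength, so the climb should be costly. The forecaster thought the only help would come from the amino group on C5 and from N7 attacking C4. The forecaster expected a transition state roughly midway between the two ends. The forecaster reasoned that C5-N7 should lengthen first because the amino group beside it would best make up for its loss. The forecaster expected C4-N7 to lag behind C5-N7. The forecaster judged that the path would descend from the transition state in one continuous run, with no distinct second stage.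

Now to the path itself. What follows is electronic energy at B3LYP-D3(BJ)/def2-SVP in the gas phase wherever nothing else is named, with each barrier counted from the minimum at the reactant end of the path. By bond order is meant the Wiberg bond order in the IAO basis, by charge the IAO charge. On the way up, the bonds to watch are C5-N7 and C4-N1, the two that must break. 48% into the stretch of the path in which the bonds change, the electronic energy at B3LYP-D3(BJ)/def2-SVP in the gas phase stands at 82.3 kcal/mol above the minimum at the reactant end of the path; C5-N1 is 2.24 Å long (bond order 0.07), C4-N7 is 2.18 Å long (0.14), C5-N7 is 2.36 Å long (0.33), C4-N1 is 1.80 Å long (0.74).

Where does the transition state lie? The transition state lies at 60% of the stretch of the path in which the bonds change. The blind forecast that the transition state would be central holds: judged by how far the bond changes have come at the transition state, 49% on average (under 40% early, over 60% late), the transition state is central; the per cent of the stretch says where it lies on the way, which is another measure.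

How high is the transition state? The calculation arrives at a barrier in electronic energy above the minimum at the reactant end of the path at ωB97M-V/def2-TZVP//B3LYP-D3(BJ)/def2-SVP in the gas phase that comes to 99.2 kcal/mol. For the path itself there is a barrier in electronic energy above the minimum at the reactant end of the path at B3LYP-D3(BJ)/def2-SVP in the gas phase that comes to 92.5 kcal/mol. The blind forecast of 65.0 kcal/mol for the barrier in electronic energy above the minimum at the reactant end of the path at B3LYP-D3(BJ)/def2-SVP in the gas phase came out 27.5 kcal/mol too low.

Do the bonds change together or one after the other? The blind forecast that C5-N7 would change before C4-N7 along the path holds: along the path C4-N7 lags behind C5-N7. On the two bonds at C5, along the path C5-N1 lags behind C5-N7. In figures, C5-N7 is half changed at 34% of the stretch of the path in which the bonds change, and C5-N1 is half changed at 76% of that stretch. As to the shape of the path, the blind forecast that the path would run in one stage holds: along the path the bonds change in one stage.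

Now look at the two new bonds, C4-N7 and C5-N1, on the other side of the transition state. 99% into the stretch of the path in which the bonds change, the electronic energy at B3LYP-D3(BJ)/def2-SVP in the gas phase stands at 25.8 kcal/mol above the minimum at the reactant end of the path; C5-N1 is 1.84 Å long (bond order 0.79), C4-N7 is 1.48 Å long (0.99), C5-N7 is 2.55 Å long (0.03), C4-N1 is 2.48 Å long (0.02). At 99% of that stretch the path is not yet at its end: the energy there lies 26.3 kcal/mol above the minimum at the product end of the path. The calculation gives a -0.5 kcal/mol reaction energy in electronic energy between the minima at the two ends of the path at B3LYP-D3(BJ)/def2-SVP in the gas phase.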